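Notes to self on the splitting of `C[C@]1(O)CCO1` into `CC(=O)O` and `C=C`. What the forecaster could see: the drawn structures, the list of bonds that change, the level and the medium. What it could not see: any number of the calculation.

The labelled reaction is `C[C@@:7]1(O)[O:5][CH2:4][CH2:2]1>>C[C:7](O)=[O:5].[CH2:4]=[CH2:2]`. The reactant is a ring of four atoms: C7, O5, C4 and C2. C7 also bears a methyl group and a hydroxyl group. C4 and C2 are both methylene groups. Between reactant and products, C7-C2 breaks and C4-O5 breaks. In the drawn structures C4-C2 rises to a double bond, and C7-O5 rises to a double bond as well. The reacting atoms are the four ring atoms themselves.

Now the forecast, kept brief. The forecaster reasoned that stretching C7-C2 would put positive charge or radical character on C7. It reasoned that the two oxygens and the methyl group on C7 would stabilise such a centre. The forecaster thought that stretching C4-O5 would push negative charge onto O5 and would leave C4 with no comparable help. It therefore expected an uneven saddle point, with C7-C2 stretched much further than C4-O5. On the barrier, the forecaster argued that two single bonds would have to be largely broken at once in a four-centre arrangement with scant orbital help, so the barrier should stay high. It also expected the groups on C7 to bring that barrier down somewhat. On position, the forecaster judged that the energy released and the stabilisation available at C7 should place the transition state neither near the reactant side nor near the product side.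

Then the calculation, geometry to begin with. The saddle point shows C7-C2 at 2.01 Å and C4-O5 at 1.95 Å at the transition state. For what follows, by bond order is meant the Wiberg bond order in the IAO basis, by charge the IAO charge, at B3LYP-D3(BJ)/def2-SVP on the data set's geometries. On the two breaking bonds: the bond order of C7-C2 at the transition state, 0.41, and that of C4-O5, 0.38, are about the same. On how far each has come: C7-C2 has made 57% of its change in bond order at the transition state, and C4-O5 has made 60% of its change in bond order. For the other two ring bonds the calculation gives a bond order of 1.29 for C4-C2 and a bond order of 1.21 for C7-O5. For the charge question at the two ends of the carbon-carbon bond, the calculation gives a charge of 0.55 e on C7 and a charge of -0.45 e on C2.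

Energies next, with the convention noted once: the level is B3LYP-D3/TZVP in the gas phase and the energies are given in electronic energy, unless something else is named; a barrier is counted from the reactant as the data set optimised it on its own. The energies are the RGD1 data set's own, at B3LYP-D3/TZVP; the set assigned the saddle point to this reaction with a trained classifier and reports no path followed from it at a DFT level; bond orders and charges are ours, at B3LYP-D3(BJ)/def2-SVP on the data set's geometries. For the forward step the calculation gives a barrier of 47.8 kcal/mol in electronic energy at B3LYP-D3/TZVP in the gas phase (above the reactant as the data set optimised it on its own). Between the two sides it gives a reaction energy of -7.7 kcal/mol in electronic energy at B3LYP-D3/TZVP in the gas phase (between the molecules of the two sides, each as the data set optimised it on its own). For the way back it gives a reverse barrier of 55.5 kcal/mol in electronic energy at B3LYP-D3/TZVP in the gas phase (above the separate products, each as the data set optimised it on its own).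

Verdicts, item by item. On the carbon-carbon length: the blind forecast of 2.30 Å for C7-C2 at the transition state came out 0.29 Å too long. On the carbon-oxygen length: the forecast of 1.90 Å for C4-O5 came out 0.05 Å too short, which counts as a hit. On where the transition state lies: the blind forecast that the transition state would be central holds: this is a central transition state. On the height: the blind forecast of 50.0 kcal/mol for the barrier in electronic energy at B3LYP-D3/TZVP in the gas phase (above the reactant as the data set optimised it on its own) came out 2.2 kcal/mol too high.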